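`[CH3:5][OH:8].CCC/[N:3]=[CH:1]/c1ccccc1>>[CH2:5]=[O:8].CCC[NH:3][CH2:1]c1ccccc1`

`[CH3:5][OH:8].N#CC/[N:3]=[CH:1]/c1ccccc1>>[CH2:5]=[O:8].N#CC[NH:3][CH2:1]c1ccccc1`

One class holds both reactions shown: taken from left to right as drawn, either one is an uncatalysed transfer of two hydrogens from an alcohol to an imine.

Same in both reactions: methanol stands on the left-hand side, with H5 on its carbon C5 and H8 on its oxygen O8, and formaldehyde, made up of C5 and O8, stands on the right-hand side. Methanol's partner on the left is an imine, with a double bond between C1 and N3 and a phenyl ring on C1. Its counterpart on the right is a secondary amine. Note for later: the bond changes are identical for the propyl member and the cyanomethyl member. Two bonds form, H5-C1 and H8-N3. Two bonds break, H5-C5 and O8-H8. C1-N3 drops to a single bond, and C5-O8 rises to a double bond.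

One group is changed, the one on N3: a propyl group in the propyl member, a cyanomethyl group in the cyanomethyl member. On both sides of each reaction, the group is bound directly to N3, an atom whose bonds change, through its methylene carbon. In the cyanomethyl member, the cyano carbon is two bonds from N3. None of the group's own bonds forms or breaks.

A difference of 1.0 kcal/mol or less is too close to call; above that, the lower reaction energy is the more negative or less positive one; the four numbers rest on the structures optimised at B3LYP-D3(BJ)/def2-SVP, on which the harmonic frequencies are computed at the same level; what is compared throughout is the reaction energy at B3LYP-D3(BJ)/def2-SVP in the gas phase; both reaction energies are defined alike: the difference between the separate, relaxed molecules of the two sides, with the left-hand side subtracted; the conditions behind a free energy are an ideal gas at 1 atm for each molecule, and 298.15 K.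

The reaction energies in electronic energy are 3.5 kcal/mol (the propyl member) and 0.8 kcal/mol (the cyanomethyl member): the cyanomethyl member is lower in reaction energy by 2.7 kcal/mol.

The propyl member has a reaction energy of 3.5 kcal/mol in free energy, the cyanomethyl member one of 0.7 kcal/mol; the two differ by 2.8 kcal/mol, with the cyanomethyl member the lower.

The difference, the cyanomethyl member's reaction energy less the propyl member's, is what a formal exchange would cost or give: the cyanomethyl member's reaction forwards together with the propyl member's backwards.

Between electronic energy and free energy the shifts in reaction energy are 0.0 kcal/mol for the propyl member, -0.1 kcal/mol for the cyanomethyl member: the difference goes from -2.7 kcal/mol to -2.8 kcal/mol, a change of 0.1 kcal/mol.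

For 133 pairs from 123 reactions of the class, signs aside, the median is 0.5 kcal/mol for a reaction energy's shift and 0.3 kcal/mol for a difference's change, and 0.8 kcal/mol bounds the change in eight pairs out of ten; for the 91 pairs that can be ranked in electronic energy, the ranking in free energy is the same in 87, reversed in none and too close to call in 4; this pair is part of that count.

Given a further pair from this class, take the difference as it stands in electronic energy and use that value in free energy: eight pairs out of ten stay within 0.8 kcal/mol; the ranking is kept in 87 of 91 ranked pairs; single reaction energies are shifted more, but less than twice as much: 0.5 kcal/mol against 0.3 kcal/mol in the median; the 0.8 kcal/mol reflects how the differences scatter, not how accurate the harmonic treatment is.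

Held against that rule, this pair's difference changes by 0.1 kcal/mol, within the rule's 0.8 kcal/mol; the ranking is the same both times: the cyanomethyl member lies lower in electronic energy and in free energy.

How often such an estimate holds was counted on some computed cases of the class; for further cases it may hold less often.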